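Which bonds have to be made and broken between the labelled atoms of `[N-:5]=[N+:7]=[O:8].Clc1cccc(C[C:6]#[CH:1])c1>>Clc1cccc(C[c:6]2[o:8][n:7][n:5][cH:1]2)c1`?

As drawn, from left to right, this step is a 1,3-dipolar cycloaddition of nitrous oxide to an alkyne.

Two bonds form: O8-C6 joins the oxygen to the internal alkyne carbon, and N5-C1 joins the terminal nitrogen to the terminal alkyne carbon. The drawing shows no bond that breaks outright. O8-N7 and N7-N5 are double bonds in the reactant and ring bonds in the product. C6-C1 is a triple bond in the reactant and a ring bond in the product.

What are the two molecules? Nitrous oxide, `[N-:5]=[N+:7]=[O:8]`, is a chain of three atoms with N7 in the middle, the formal negative charge on N5 and the formal positive charge on N7. The alkyne, `Clc1cccc(C[C:6]#[CH:1])c1`, has its triple bond between C6 and C1.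

What sits at the reacting atoms? C1 carries one hydrogen atom. C6 carries a methylene group, and that methylene is attached to a benzene ring with a chlorine atom meta to it. N5 and O8 carry no substituent.

What is new in the product? A five-membered ring of O8, N7, N5, C1 and C6 has closed, and the molecule is drawn without formal charges. C6 now bears O8 as well as the methylene group, and C1 bears N5 as well as its hydrogen.

Both barriers count from the separated molecules, at B3LYP-D3(BJ)/def2-SVP, with geometries and harmonic frequencies of that level, as ideal gases at 298.15 K and 1 atm each; in this class two molecules meet at the saddle point. A free energy of activation holds more than the electronic barrier: the changes in zero-point energy and thermal enthalpy, and the entropy change times minus the temperature. This step's barrier goes from 22.6 kcal/mol in electronic energy to 33.4 kcal/mol in free energy: by +10.8 kcal/mol. +10.7 kcal/mol is the entropy term by itself: where two molecules moved and turned freely, one unit does so at the saddle point, and the rest has become vibration. Four in five corrections among 119 counted steps of this class fall between +10.5 kcal/mol and +12.3 kcal/mol; the median is +11.0 kcal/mol; the step told here lies inside that range. For a further step of the class: its electronic barrier plus 11.0 kcal/mol, margin 1.3 kcal/mol: enough in at least four of five counted steps. Checked on this step itself: 33.6 kcal/mol from the rule, 33.4 kcal/mol from the calculation, a distance of 0.2 kcal/mol, inside the margin.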